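Which bonds have to be made and broken in `FC(F)(F)c1ccc([S@@:2]([CH2:1][CH3:5])=[O:6])cc1>>[CH2:5]=[CH2:1].FC(F)(F)c1ccc([S:2][OH:6])cc1`, and between which named atoms? The step drawn here, read from left to right, is a sulfoxide syn elimination.

H5-O6 has to form, H5-C5 has to break and C1-S2 has to break, while C5-C1 rises to a double bond. The single reactant `[CH3:5][CH2:1][S@@:2](=[O:6])c1ccc(C(F)(F)F)cc1` is a neutral sulfoxide: S2 carries three groups as drawn, namely O6, the ethyl group that begins at C1, and an aromatic ring. S2 is a stereocentre, drawn with a defined configuration. The ring is a six-membered benzene ring with two substituents in para relation: S2 on one ring carbon and the trifluoromethyl group on the opposite ring carbon. No other group stands on the ring. O6 is drawn doubly bonded to S2 and carries nothing else. C1 is a methylene carbon: it holds two hydrogens and is joined to S2 and to C5. C5 is the methyl carbon of the ethyl group, and H5 is one of its three hydrogens. The named atoms form an unbranched chain O6, S2, C1, C5, H5, so the atoms that must bond, O6 and H5, stand at its two termini. The reacting carbons bear no substituent besides hydrogen and sulfur. The step has one reactant and two products. The new molecules are ethene, `[CH2:5]=[CH2:1]`, with its double bond C5-C1 and two hydrogens on each carbon, and `[OH:6][S:2]c1ccc(C(F)(F)F)cc1`, a sulfenic acid in which S2 has kept the ring, has lost C1, and bears O6 by a single bond, with O6 now carrying the former H5.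

Barriers from the reactant at its lowest located minimum, in electronic energy, in the gas phase, on geometries optimised at B3LYP-D3(BJ)/def2-SVP. This step's barrier reads 33.8 kcal/mol at M06-2X/def2-TZVP and 35.4 kcal/mol at ωB97M-V/def2-TZVP, a move by +1.6 kcal/mol. Its class, 60 steps computed alike, has a median of +1.6 kcal/mol for that change, with eight of ten from +1.2 kcal/mol to +1.8 kcal/mol: this step lies inside that span. What to allow for on a next step of this class computed alike: 0.4 kcal/mol around the barrier at M06-2X/def2-TZVP with the class's median added, as in eight of ten or more of these steps. For this step the sum is 35.4 kcal/mol and the barrier at ωB97M-V/def2-TZVP 35.4 kcal/mol: 0.0 kcal/mol apart, within the allowance; taken as it is, the barrier at M06-2X/def2-TZVP misses that at ωB97M-V/def2-TZVP by 1.6 kcal/mol; this step is itself among the 60 steps counted.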